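`FC(F)(F)[C:1]1=[C:6](C(F)(F)F)[C@@H:3]2O[C@H:2]1[CH:8]=[CH:9]2>>FC(F)(F)[C:1]#[C:6]C(F)(F)F.o1[cH:3][cH:9][cH:8][cH:2]1`

`Fc1cccc([C@:3]23O[C@H:2]([CH:8]=[CH:9]2)[C:1](C(F)(F)F)=[C:6]3C(F)(F)F)c1>>Fc1cccc(-[c:3]2o[cH:2][cH:8][cH:9]2)c1.FC(F)(F)[C:1]#[C:6]C(F)(F)F`

The two reactions drawn here belong to one class: read from left to right, each is a retro-Diels-Alder loss of an alkyne from a 7-oxanorbornadiene to a furan.

The hydrogen member and the 3-fluorophenyl member share one bicyclic core. Each reactant is a six-membered carbon ring that holds two double bonds and is spanned by a single oxygen atom, which bridges two opposite ring carbons. These two bridgehead carbons are C2 and C3. C2 is bonded to the bridging oxygen, to C1 and to C8, and it carries a hydrogen atom in both members. C3 is bonded to the bridging oxygen, to C6 and to C9. One ring double bond is C1-C6, and each of its carbons bears a trifluoromethyl group; the other joins C8 and C9, which each carry a hydrogen atom. In both reactions two bonds break, C3-C6 and C2-C1, and no new bond forms between atoms that were apart. C1-C6 is the triple bond of the alkyne product. In the furan ring, C3-C9 rises to a double bond, C8-C2 rises to a double bond, and C9-C8 drops to a single bond. The group that changes stands directly on C3, a reacting atom at one end of the breaking bond C3-C6: a hydrogen atom in the hydrogen member, a 3-fluorophenyl group in the 3-fluorophenyl member. The products are the alkyne with its two trifluoromethyl groups, common to both members, and a furan: unsubstituted in the hydrogen member, and bearing the 3-fluorophenyl group on C3, next to the ring oxygen, in the 3-fluorophenyl member.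

All barriers here are electronic energies from one level, B3LYP-D3(BJ)/def2-SVP; no lower barrier is named where the two lie within 1.0 kcal/mol; a barrier means, for both members, the height above the reactant at its lowest located minimum; the geometries come from the gas phase for both media.

In the gas phase the barrier is 32.3 kcal/mol for the hydrogen member and 28.6 kcal/mol for the 3-fluorophenyl member: the two lie 3.7 kcal/mol apart, and the 3-fluorophenyl member has the lower barrier.

The barriers in a conductor-like polarizable continuum model of toluene are 32.6 kcal/mol for the hydrogen member and 28.6 kcal/mol for the 3-fluorophenyl member: the two lie 4.0 kcal/mol apart, and the 3-fluorophenyl member has the lower barrier.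

From the gas phase to the conductor-like model of toluene the hydrogen member's barrier moves by +0.3 kcal/mol and the 3-fluorophenyl member's by 0.0 kcal/mol; with its sign, as the 3-fluorophenyl member's barrier less the hydrogen member's, the gap reads -3.7 kcal/mol and then -4.0 kcal/mol: a move of 0.3 kcal/mol.

Taking the counted pairs of the class together, 202 pairs of 157 reactions, barriers move by 0.1 kcal/mol in the median, gaps by 0.1 kcal/mol, each taken without its sign; in eight of ten pairs the gap moves by 0.2 kcal/mol at most; counted over the 95 pairs whose gap is called in the gas phase: the same order in the conductor-like model of toluene in 93, the other order in none, too close to call in 2; the count holds this pair too.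

If a further pair of this class is in question, the gap in the conductor-like model of toluene is estimated as the gap in the gas phase, plus or minus 0.2 kcal/mol in eight cases of ten; the barriers themselves move no further in this class: 0.1 kcal/mol in the median against 0.1 kcal/mol; none of these numbers says how accurate the continuum model is.

This pair's own move of the gap, 0.3 kcal/mol, lies beyond the 0.2 kcal/mol of eight in ten; the order of the two holds, with the 3-fluorophenyl member the lower in the gas phase as in the conductor-like model of toluene.

How often such an estimate holds was counted on some computed cases of the class; for further cases it may hold less often.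

On the same geometries the more reliable ωB97M-V/def2-TZVP gives gas-phase barriers of 37.9 kcal/mol for the hydrogen member and 35.7 kcal/mol for the 3-fluorophenyl member.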